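What happens at the reacting atoms of the step `C/[N:3]=[CH:7]\N.N#[C:5][NH:1]N>>C[N:3]([C:5]#N)[CH:7](N)[NH:1]N`, and what barrier does the calculation give for it? C7-N1 and N3-C5 have to be made and N1-C5 has to be broken, while C7-N3 drops to a single bond. By its class are meant the steps of two public data sets, computed anew, that share its pattern of bonds formed, broken and changed in order between the same elements.

One reactant, `C/[N:3]=[CH:7]\N`, is an open-chain amidine. Its N3 carries a methyl group and is joined by a double bond to C7, and C7 carries one hydrogen and an amino group. The other reactant, `N#[C:5][NH:1]N`, is a hydrazine bearing a cyano group. Its N1 carries one hydrogen, the terminal amino group of the hydrazine and C5, and C5 is the carbon of the cyano group, joined by a triple bond to a nitrogen that has no label.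

C7-N1 is a new bond between the two molecules, and N3-C5 is another. N1-C5 breaks, so the cyano group leaves N1 and ends up on N3. The reacting atoms C7, N1, C5 and N3 form a ring of four atoms at the saddle point. The triple bond of the cyano group stands as a triple bond on both sides of the reaction, and every hydrogen stays on the atom that carries it in the reactants. Two molecules enter the step and one molecule leaves it.

In the product, `C[N:3]([C:5]#N)[CH:7](N)[NH:1]N`, N3 now bears the methyl group, the cyano group and C7. C7 is now a saturated carbon with its hydrogen, its amino group, N3 and N1, and N1 bears its hydrogen, the terminal amino group and C7.

Electronic energies in the gas phase, barriers from the separated molecules; both levels on geometries from B3LYP-D3(BJ)/def2-SVP. This step's barrier is 45.9 kcal/mol at M06-2X/def2-TZVP and 45.0 kcal/mol at ωB97M-V/def2-TZVP: it moves by -0.9 kcal/mol. Eight of ten of the 106 steps of its class computed alike show a move between -1.7 kcal/mol and 0.0 kcal/mol, with a median of -0.8 kcal/mol: this step lies inside that span. What to allow for on a next step of this class computed alike: 0.9 kcal/mol around the barrier at M06-2X/def2-TZVP with the class's median added, as in eight of ten or more of these steps. This step's own sum, 45.1 kcal/mol, misses its barrier at ωB97M-V/def2-TZVP by 0.1 kcal/mol: within the allowance; taken as it is, the barrier at M06-2X/def2-TZVP misses that at ωB97M-V/def2-TZVP by 0.9 kcal/mol; this step is itself among the 106 steps counted.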